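`C[N+:9](=[CH2:8])[B-:3](F)(F)[CH2:4]/[CH:7]=[CH:5]/C`

C5-C8 forms. C4-B3 breaks. The reaction as drawn is `C[N+:9](=[CH2:8])[B-:3](F)(F)[CH2:4]/[CH:7]=[CH:5]/C>>C[N:9]([CH2:8][C@@H:5](C)[CH:7]=[CH2:4])[B:3](F)F`. The step drawn here, read from left to right, is a transfer of the allyl group from boron to the imine carbon within the adduct of an allylborane with an imine, over a ring of six, giving an aminoborane. The reactant is one molecule, `[CH2:8]=[N+:9](C)[B-:3](F)(F)[CH2:4]/[CH:7]=[CH:5]/C`, with a formal plus charge on N9 and a formal minus charge on B3. N9 carries a methyl group, is double-bonded to the methylene carbon C8 and is bonded to B3. B3 carries two fluorines and the methylene carbon C4. C4 is bonded to C7, and C7 is joined by a trans double bond to C5, which bears a methyl group and a hydrogen. In the product, `[CH2:4]=[CH:7][C@H:5](C)[CH2:8][N:9](C)[B:3](F)F`, neither N9 nor B3 has a formal charge. C5-C7 drops to a single bond, C4-C7 rises to a double bond, and N9-C8 drops to a single bond. C5 then holds four different groups: a methyl group, a hydrogen, the vinyl group made of C7 and C4, and the methylene carbon C8. The drawing gives C5 one configuration. B3 has three neighbours in the product: N9 and two fluorines. At the saddle point, the six atoms B3, C4, C7, C5, C8 and N9 lie in a chair. The barriers told here are electronic energies, all at B3LYP-D3(BJ)/def2-SVP; the geometries are those optimised in the gas phase, and a solvent model enters by single-point energies on them; as its zero a barrier has the reactant at its lowest located minimum. For this step the calculation gives a barrier of 5.6 kcal/mol in the gas phase and of 6.8 kcal/mol in a conductor-like polarizable continuum model of toluene: a change of +1.2 kcal/mol. In the class as counted, 81 steps, the barrier shifts by a median of +1.2 kcal/mol, in eight of ten steps by +0.5 kcal/mol to +1.8 kcal/mol; this step is one of the counted; it lies within that span. Should a further step of the class come up, add 1.2 kcal/mol to the value in the gas phase, and the result estimates that step's barrier in the conductor-like model of toluene; that estimate has a margin of 0.7 kcal/mol, the farthest that the span runs from its median; the margin speaks of the shift alone and leaves open whether the continuum model is right; with 0.7 kcal/mol of margin on 1.2 kcal/mol, eight cases of ten share the sign of the shift, while its size runs from +0.5 kcal/mol to +1.8 kcal/mol. For the step at hand, 5.6 kcal/mol plus 1.2 kcal/mol gives 6.8 kcal/mol, the very value computed in the conductor-like model of toluene, to the tenth; had nothing been added, 1.2 kcal/mol would lie between the two.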